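Two bonds have to be broken in `C[C:8]1=[C:2](c2cc(F)cc(F)c2)[C@H:3]2CC[C@@H:7]1[C:9]2=[O:6]>>C[C:8]1=[CH:7]CC[CH:3]=[C:2]1c1cc(F)cc(F)c1.[C-:9]#[O+:6]`, C3-C9 and C7-C9, and no bond forms between atoms that were unbonded. What is made is bond order: C3-C2 rises to a double bond, C8-C7 rises to a double bond and C9-O6 rises to a triple bond, while C2-C8 drops to a single bond.

What holds C9 in place? The reactant `C[C:8]1=[C:2](c2cc(F)cc(F)c2)[C@H:3]2CC[C@@H:7]1[C:9]2=[O:6]` is a bridged bicyclic ketone. Its six-membered ring runs through C2, C3, two methylene carbons, C7 and C8, and the carbonyl carbon C9 spans C3 and C7 as a one-atom bridge. That bridge divides the skeleton into two five-membered rings, one through C2 and C8, the other through the two methylene carbons. The ring double bond joins C2 and C8; C8 bears a methyl group, and C2 bears a phenyl ring with two fluorine atoms.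

What do the bridgehead carbons have to do? C3 and C7 each carry one hydrogen, one methylene carbon, one alkene carbon and C9, and both are stereocentres. With C9 gone, each has three neighbours and takes up a double bond, C3 to C2 and C7 to C8. Both stereocentres disappear with the bridge.

What comes out of the step? One molecule goes in and two come out. The six-membered ring stays as the diene `C[C:8]1=[CH:7]CC[CH:3]=[C:2]1c1cc(F)cc(F)c1`, its two double bonds linked through C2-C8, with the methyl group still on C8 and the fluorinated phenyl ring still on C2. The two methylene carbons stay as they were. C9 and O6 depart as carbon monoxide, `[C-:9]#[O+:6]`, drawn with a negative formal charge on C9 and a positive one on O6.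

Each number in a solvent rests on single points at the gas-phase geometries, in electronic energy at B3LYP-D3(BJ)/def2-SVP, and is set against the gas phase; the barrier is counted from the minimum at the reactant end of the path; up to 0.5 kcal/mol counts as about the same.

For this step the calculation finds a barrier of 35.9 kcal/mol in the gas phase.

For acetonitrile, the conductor-like model raises the barrier by 2.1 kcal/mol; SMD raises it by 3.2 kcal/mol.

For toluene, the conductor-like model raises the barrier by 1.2 kcal/mol; SMD raises it by 2.4 kcal/mol.

Acetonitrile leaves the barrier 0.9 kcal/mol above where toluene leaves it, both in the conductor-like model.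

Charges are IAO charges.

The labelled atoms are, as drawn, C2, C3, C7, C8, C9 and O6: at them C3-C9 and C7-C9 break, C3-C2 and C8-C7 rise to double bonds, C2-C8 drops to a single bond and C9-O6 rises to a triple bond.

Signs aside, the labelled atoms bear 0.45 e less charge at the transition state than at the reactant end of the path.

Of every 100 steps computed alike whose labelled atoms bear over 0.10 e less charge, signs aside, at the transition state, acetonitrile in the conductor-like model lowers the barrier in 31, leaves it about the same in 35 and raises it in 34: this step is one of the 34 with the higher barrier; in SMD acetonitrile raises this step's barrier.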